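`C[Si-:3](C)[S@H+:5]C1(c2ccccc2Cl)CC1>>C[SiH:3](C)[S:5]C1(c2ccccc2Cl)CC1`

`C[Si-:3](C)[S@H+:5]C1(c2cccc(Cl)c2)CC1>>C[SiH:3](C)[S:5]C1(c2cccc(Cl)c2)CC1`

The pair shown is made of two reactions of a single class: each time, from left to right as drawn, a shift of a hydrogen from sulfur to silicon in the Lewis adduct of a silylene with a single thiol molecule, the second half of the insertion into the S-H bond, computed in the gas phase.

The 2-chlorophenyl member and the 3-chlorophenyl member share one core: silicon Si3 carries two methyl groups and is bonded to sulfur S5, and S5 is bonded to a carbon of a three-membered carbon ring. That ring carbon also carries a chlorophenyl ring. On the left-hand side of each reaction stands the adduct, with a formal negative charge on Si3, a formal positive charge on S5, and hydrogen H5 bonded to S5. On the right-hand side stands a neutral molecule, both formal charges gone and the former H5 bonded to Si3. The right-hand side has the bond Si3-H5, absent on the left-hand side, and the bond S5-H5 is lost. The two members differ in one thing: the place of the chlorine on the chlorophenyl ring. In the 2-chlorophenyl member it stands on the carbon next to the one that joins the chlorophenyl ring to the three-membered ring; in the 3-chlorophenyl member it stands one carbon along. The joining carbon is bonded to the three-membered ring carbon, and that carbon is next to S5. The changed group lies further off from the atoms whose bonds change, in the same place on both sides.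

Neither the kind of energy nor the level changes: each number is an electronic reaction energy at B3LYP-D3(BJ)/def2-SVP; either member's reaction energy is a difference between the reactant and the product, each at its lowest located minimum: right-hand side less left-hand side; a difference of 1.0 kcal/mol or less is too close to call; above that, the lower reaction energy is the more negative or less positive one; the structures of reactants and products were optimised once, in the gas phase, and both media use them.

The 2-chlorophenyl member's reaction energy in the gas phase amounts to -50.9 kcal/mol, the 3-chlorophenyl member's to -53.5 kcal/mol: a difference of 2.6 kcal/mol, and the 3-chlorophenyl member lies lower.

The reaction energies in a conductor-like polarizable continuum model of acetonitrile are -48.7 kcal/mol (the 2-chlorophenyl member) and -49.8 kcal/mol (the 3-chlorophenyl member): the 3-chlorophenyl member is lower in reaction energy by 1.1 kcal/mol.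

The difference, the 3-chlorophenyl member's reaction energy less the 2-chlorophenyl member's, is what a formal exchange would cost or give: the 3-chlorophenyl member's reaction forwards together with the 2-chlorophenyl member's backwards.

The shifts from the gas phase to the conductor-like model of acetonitrile are +2.2 kcal/mol (the 2-chlorophenyl member) and +3.7 kcal/mol (the 3-chlorophenyl member); the difference was -2.6 kcal/mol and becomes -1.1 kcal/mol: a change of 1.5 kcal/mol.

Within the class (123 counted pairs from 117 reactions), the median shift of a reaction energy is 4.3 kcal/mol in size, the median change of a difference 0.5 kcal/mol; eight in ten differences change by 0.9 kcal/mol or less; a lower member is named in the gas phase in 60 pairs; in the conductor-like model of acetonitrile that member stays lower in 38, gives way in none, and the call is too close in 22; this pair was itself counted for the class.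

For one more pair from the class, the difference in the conductor-like model of acetonitrile can be put equal to the one in the gas phase, a rule that is off by 0.9 kcal/mol or less eight times out of ten; the lower member stays the lower in 38 of 60 pairs that can be ranked; a difference changes by 0.5 kcal/mol in the median, a reaction energy on its own shifts by 4.3 kcal/mol: at least twice as much; the counts compare one setting with the other and give no verdict on the continuum model.

The rule, applied to this pair, misses by 1.5 kcal/mol, outside the 0.9 kcal/mol allowed; the 3-chlorophenyl member stays the lower member, in the gas phase and in the conductor-like model of acetonitrile.

How often such an estimate holds was counted on some computed cases of the class; for further cases it may hold less often.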